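Bonds to make and break, read off `C[Si](C)(C)/[CH:3]=[CH:2]/[CH2:6][Si:7](F)(F)F>>C[Si](C)(C)[C@H:3]([CH:2]=[CH2:6])[Si:7](F)(F)F`: Si7-C3 forms and Si7-C6 breaks. As drawn, from left to right, this step is a 1,3-silyl shift of an allylsilane. The reactant is an open chain of three carbons, C3, C2 and C6, with a trimethylsilyl group at one end and a trifluorosilyl group at the other. C3 and C2 share the double bond, which is drawn trans, and each of them carries one hydrogen. C3 also bears the trimethylsilyl group. C6 is a methylene carbon bonded to C2 and to Si7, the silicon that carries the three fluorines. On the product side, C2-C3 drops to a single bond and C6-C2 rises to a double bond. C6 is now a methylene end with two hydrogens and no silicon, and C2 and C6 make up a vinyl group on C3. C3 has four different partners in the product: one hydrogen, the silicon of the trimethylsilyl group, Si7 and C2. It is a stereocentre, drawn with one definite configuration. Both silicon atoms are bonded to C3 in the product, while in the reactant they stand on C3 and C6, the two ends of the chain. Each reaction energy is taken between the reactant and the product, each at its lowest located minimum; the two levels differ in how the energy is computed, not in the structures: the geometries are those of B3LYP-D3(BJ)/def2-SVP; electronic energies in the gas phase are used throughout. This step's reaction energy is -0.7 kcal/mol at B3LYP/def2-SVP and -4.1 kcal/mol at B3LYP-D3(BJ)/def2-SVP; that is a shift of -3.4 kcal/mol. Within the class, over 227 counted steps, the median shift is -2.0 kcal/mol, with eight of ten between -2.8 kcal/mol and -0.7 kcal/mol; this step is among those counted and lies under that span. For a further step of this class, its reaction energy at B3LYP/def2-SVP less 2.0 kcal/mol stands for the one at B3LYP-D3(BJ)/def2-SVP, usually to within 1.3 kcal/mol, that span's farthest reach from its median; it is the shift's spread that the margin measures: how near either level comes to the true value is another matter. This step by the rule: -0.7 kcal/mol less 2.0 kcal/mol comes to -2.7 kcal/mol, against -4.1 kcal/mol at B3LYP-D3(BJ)/def2-SVP, 1.4 kcal/mol away, outside the margin.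

How often such an estimate holds was counted on some computed cases of the class; for further cases it may hold less often.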